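`CCC[C:2](C)=[CH2:10].C[C:5](=[O:4])[O:6][OH:8]`

C2 of the alkene carries a methyl group and a propyl chain, and C10 is a terminal methylene end. In the peracid, O8 bears H8 and is bonded through O6 to C5, which also holds a methyl group and the carbonyl oxygen O4. The step as drawn is `CCC[C:2](C)=[CH2:10].C[C:5](=[O:4])[O:6][OH:8]>>CCC[C@@:2]1(C)[CH2:10][O:8]1.C[C:5]([OH:4])=[O:6]`. As drawn, from left to right, this step is an epoxidation of an alkene by a peracid (the Prilezhaev reaction). In the same step C10-O8, C2-O8 and H8-O4 form, while O8-H8 and O8-O6 break. C10-C2 drops to a single bond, C5-O4 drops to a single bond and O6-C5 rises to a double bond.

The forecaster reasoned that the methyl and propyl groups on C2 should raise the energy of the alkene pi orbital and should stabilise the partial positive charge arising at C2. The forecaster expected this to lower the barrier against that of an unsubstituted terminal alkene. The forecaster thought that the acetyl group should make the peroxide oxygen suitably electrophilic. A halogenated acyl group would do so more strongly. Disubstitution should then place the barrier toward the lower end of the range for this class. For the overall energy, the forecaster reasoned that a weak oxygen-oxygen single bond and a carbon-carbon pi bond would be traded for two strong carbon-oxygen sigma bonds. Conversion of the peracid into a carboxylic acid with a stable carbonyl should add to the gain. The three-membered ether should take back part of it, but the net change should still release energy.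

Unless something else is named, barriers are counted from the separated molecules and given in electronic energy, in the gas phase, at ωB97M-V/def2-TZVP//B3LYP-D3(BJ)/def2-SVP. The calculation gives a barrier of 20.8 kcal/mol above the separated molecules, in electronic energy at ωB97M-V/def2-TZVP//B3LYP-D3(BJ)/def2-SVP in the gas phase. The blind forecast of 15.0 kcal/mol for the barrier in electronic energy above the separated molecules at ωB97M-V/def2-TZVP//B3LYP-D3(BJ)/def2-SVP in the gas phase proved 5.8 kcal/mol too low. The zero-point term enters next, and the saddle point stands at a barrier of 20.7 kcal/mol above the separated molecules, in electronic energy with zero-point energy at ωB97M-V/def2-TZVP//B3LYP-D3(BJ)/def2-SVP in the gas phase. The enthalpy of activation is the enthalpy of the saddle point minus that of the starting molecules, with zero-point and thermal vibrational energy added to the electronic energy. With enthalpy the count comes to a barrier of 20.7 kcal/mol above the separated molecules, in enthalpy at ωB97M-V/def2-TZVP//B3LYP-D3(BJ)/def2-SVP in the gas phase. Free energy then gives a barrier of 32.4 kcal/mol above the separated molecules, in free energy (harmonic, 1 atm) at ωB97M-V/def2-TZVP//B3LYP-D3(BJ)/def2-SVP in the gas phase. A separate treatment of the low modes yields a barrier of 33.3 kcal/mol above the separated molecules, in free energy (low modes after Grimme, 1 atm) at ωB97M-V/def2-TZVP//B3LYP-D3(BJ)/def2-SVP in the gas phase. The other standard state yields a barrier of 30.5 kcal/mol above the separated molecules, in free energy (harmonic, 1 M) at ωB97M-V/def2-TZVP//B3LYP-D3(BJ)/def2-SVP in the gas phase and a barrier of 31.4 kcal/mol above the separated molecules, in free energy (low modes after Grimme, 1 M) at ωB97M-V/def2-TZVP//B3LYP-D3(BJ)/def2-SVP in the gas phase.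

A second count of the climb to the same saddle point comes out as a barrier of 25.9 kcal/mol above the complex of the two partners, in electronic energy at ωB97M-V/def2-TZVP//B3LYP-D3(BJ)/def2-SVP in the gas phase. In free energy the same zero yields a barrier of 27.4 kcal/mol above the complex of the two partners, in free energy (harmonic, 1 atm) at ωB97M-V/def2-TZVP//B3LYP-D3(BJ)/def2-SVP in the gas phase.

The path ends with a reaction energy of -57.7 kcal/mol between the minima at the two ends of the path, in electronic energy at ωB97M-V/def2-TZVP//B3LYP-D3(BJ)/def2-SVP in the gas phase. The geometry level shows a reaction energy of -58.5 kcal/mol between the minima at the two ends of the path, in electronic energy at B3LYP-D3(BJ)/def2-SVP in the gas phase. The two sides have a reaction energy of -51.1 kcal/mol between the separate, relaxed molecules of the two sides, in electronic energy at ωB97M-V/def2-TZVP//B3LYP-D3(BJ)/def2-SVP in the gas phase. The blind forecast of -52.0 kcal/mol for the reaction energy in electronic energy between the separate, relaxed molecules of the two sides at ωB97M-V/def2-TZVP//B3LYP-D3(BJ)/def2-SVP in the gas phase proved 0.9 kcal/mol too low, which counts as a hit.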